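Put yourself in the seat of somebody who sees only the drawing `CC(C)C[C@@H:3]([CH:6]=[CH2:8])[O:7][C:9](C)=[CH2:1]` and its product `CC(C)C/[CH:3]=[CH:6]/[CH2:8][CH2:1][C:9](C)=[O:7]`. The forecaster thought at once of an allyl vinyl ether rearranging through a chair of six atoms. Read the drawing with me. O7 links C3 to C9. C3 carries the isobutyl group and the vinyl group made of C6 and C8. C9 carries a methyl group and the methylene end C1. On the way to the product C1-C8 forms and O7-C3 breaks. C9-O7 rises to a double bond, C3-C6 rises to a double bond, C1-C9 drops to a single bond and C6-C8 drops to a single bond.

How high did the forecaster set the climb? The forecaster reasoned that rearrangements of this family are thermally accessible. It reasoned that the methyl group on C9 would steady the carbonyl group as it develops. The forecaster argued that the alkyl group on C3 should weaken the breaking carbon-oxygen bond, so it expected a barrier somewhat below that of the parent ether.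

What about the two partial bonds? The forecaster pictured a saddle point of dissociative character, in which the carbon-oxygen bond would already be stretched while the new carbon-carbon bond would still be long. It reasoned that the substituent on C3 should promote cleavage and so lengthen O7-C3 a little. The forecaster judged that both partial bonds would stand away from their end values, so it expected a central transition state.

Now the optimised structure. You start with the geometry, where the ring of six reacting atoms is a chair with a single imaginary frequency of 402i cm-1. The new bond shows up as C1-C8 measuring 2.39 Å at the transition state, against C1-C8 measuring 1.54 Å at the product end of the path. The blind forecast of 2.22 Å for C1-C8 at the transition state came out 0.17 Å too short. And the bond that goes? At the outset you find O7-C3 measuring 1.43 Å at the reactant end of the path, and at the saddle point the calculation has O7-C3 measuring 1.92 Å at the transition state. For this second distance, the forecast of 1.92 Å for O7-C3 came out exactly right, which counts as a hit.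

How far have the bonds come in terms of electrons? A word on the bookkeeping: the charges are IAO charges and the bond orders are of Wiberg's kind, in the IAO basis, at B3LYP-D3(BJ)/def2-SVP. The two partial bonds carry a bond order of 0.29 for C1-C8 at the transition state and a bond order of 0.43 for O7-C3. Counted as progress, C1-C8 has covered 29% of the way to its product bond order, and O7-C3 has covered 53% of the way to its product bond order. Averaged, the two forming and breaking bonds have made 41% of their change in bond order on average. On the place of the saddle point along the way: the blind forecast that the transition state would be central holds: the transition state is central.

That leaves the energy, and you need the convention before the number: unless something else is named, an energy here is an electronic energy at ωB97M-V/def2-TZVP on geometries from B3LYP-D3(BJ)/def2-SVP in the gas phase, and a barrier is counted from the reactant at its lowest located minimum. The product side lies at a -19.5 kcal/mol reaction energy in electronic energy between the separate, relaxed molecules of the two sides at ωB97M-V/def2-TZVP//B3LYP-D3(BJ)/def2-SVP in the gas phase. The climb itself comes out as a 30.9 kcal/mol barrier in electronic energy above the reactant at its lowest located minimum at ωB97M-V/def2-TZVP//B3LYP-D3(BJ)/def2-SVP in the gas phase. Set beside that value, the blind forecast of 27.0 kcal/mol for the barrier in electronic energy above the reactant at its lowest located minimum at ωB97M-V/def2-TZVP//B3LYP-D3(BJ)/def2-SVP in the gas phase came out 3.9 kcal/mol too low.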